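`CC[C:4](C)=[N+:1]=[N-:3].COC(=O)[CH:5]=[CH2:9]`

C4-C9, N3-C5, C4-N1 and C9-C5 are the bonds to look at in `CC[C:4](C)=[N+:1]=[N-:3].COC(=O)[CH:5]=[CH2:9]>>CC[C@@:4]1(C)[N:1]=[N:3][C@@H:5](C(=O)OC)[CH2:9]1`.

As drawn, from left to right, this step is a 1,3-dipolar cycloaddition of a diazo compound to an alkene.

What stands on the left? The diazo compound `CC[C:4](C)=[N+:1]=[N-:3]` has C4 bearing a methyl and an ethyl group and doubly bonded to N1. N1 carries the formal positive charge and is doubly bonded to the terminal N3, which carries the formal negative charge. The alkene `[CH2:9]=[CH:5]C(=O)OC` is methyl acrylate. Its double bond joins C5, which bears one hydrogen and the ester group, to the terminal methylene carbon C9.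

What stands on the right? One neutral molecule, `CC[C@:4]1(C)[CH2:9][C@H:5](C(=O)OC)[N:3]=[N:1]1`: a five-membered ring of C4, N1, N3, C5 and C9, with a double bond between N1 and N3.

Which bonds are new, and which are gone? C4-C9 forms and N3-C5 forms. C4-N1 drops to a single bond, and C9-C5 drops to a single bond. Nothing is expelled: every atom of both reactants stands in the product.

Which ring atoms are stereocentres? C4, with its methyl and ethyl groups, is one, and C5, with its ester group and hydrogen, is the other. The product is drawn as one stereoisomer, with both centres defined.

Only the level of the energy changes: the geometries are those of B3LYP-D3(BJ)/def2-SVP; a reaction energy is the difference between the separate, relaxed molecules of the two sides; electronic energies in the gas phase are used throughout.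

From B3LYP-D3(BJ)/def2-SVP to B3LYP-D3(BJ)/def2-TZVP this step's reaction energy goes from -35.3 kcal/mol to -30.7 kcal/mol, a shift of +4.6 kcal/mol.

Over 719 counted steps of this class, the shift has its median at +4.7 kcal/mol; +3.8 kcal/mol to +6.3 kcal/mol holds eight of ten; among those counted, this step lies inside that span.

Given a further step of the class, the reaction energy at B3LYP-D3(BJ)/def2-TZVP is estimated as the one at B3LYP-D3(BJ)/def2-SVP plus 4.7 kcal/mol, usually to within 1.6 kcal/mol, as far as that span reaches from the median; what the margin covers is the shift's spread among the counted steps, not the error of either level.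

On this step: -35.3 kcal/mol plus 4.7 kcal/mol gives -30.6 kcal/mol, against -30.7 kcal/mol at B3LYP-D3(BJ)/def2-TZVP, 0.1 kcal/mol away, inside the margin.

How often such an estimate holds was counted on some computed cases of the class; for further cases it may hold less often.

B3LYP-D3(BJ)/def2-TZVP puts this step's reaction energy too high: on the same geometries ωB97M-V/def2-TZVP gives -41.8 kcal/mol.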